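`C[C@@:3]1([CH:5]=O)[CH:7]=[CH:1][CH:4]=[C:8]1Cl>>C[C:3]1=[C:8](Cl)[CH:4]=[CH:1][C@H:7]1[CH:5]=O`

`C[C@:3]1([CH:5]=O)[CH:7]=[CH:1][CH:4]=[C:8]1C1CCC1>>C[C:3]1=[C:8](C2CCC2)[CH:4]=[CH:1][C@@H:7]1[CH:5]=O`

One class holds both reactions shown: taken from left to right as drawn, either one is a [1,5]-sigmatropic shift of an acyl group around a cyclopentadiene ring.

The chloro member has a chlorine atom on C8 where the cyclobutyl member has a cyclobutyl ring, bonded through one of its ring carbons; this is the one change between the two reactions. On the left-hand side of each stands a cyclopentadiene whose ring runs C3, C7, C1, C4, C8. C3 is the saturated ring carbon and bears a methyl group and the formyl group, whose carbon is C5; the ring double bonds are C7-C1 and C4-C8. On the right-hand side stands an isomer of that molecule, with the formyl group on C7, now the saturated ring carbon. The right-hand side has the new bond C5-C7, and C5-C3 is gone. C3-C8 rises to a double bond and C1-C4 rises to a double bond, while C7-C1 drops to a single bond and C4-C8 drops to a single bond. The changed group stands on C8 on both sides. C8 is a ring neighbour of C3, the atom at the broken bond, and it is one end of C3-C8 and of C4-C8. Two ring bonds separate C8 from C7, the atom at the new bond, by way of C3.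

Structures are not part of the comparison: reactants and products are those optimised at B3LYP-D3(BJ)/def2-SVP for both levels; two reaction energies within 1.0 kcal/mol of each other are too close to call; otherwise the more negative one is named as the lower; the reaction energies compared are electronic ones, for the gas phase; for both members the reaction energy is taken between the reactant and the product, each at its lowest located minimum, right-hand side less left-hand side. At B3LYP-D3(BJ)/def2-SVP the reaction energy of the chloro member is -1.4 kcal/mol and that of the cyclobutyl member 0.0 kcal/mol; the chloro member's reaction energy is the lower of the two, by 1.4 kcal/mol. Taken at B3LYP-D3(BJ)/def2-TZVP, the reaction energy is -2.3 kcal/mol in the chloro member's case and -0.7 kcal/mol in the cyclobutyl member's; the two differ by 1.6 kcal/mol, with the chloro member the lower. The difference, the cyclobutyl member's reaction energy less the chloro member's, is what a formal exchange would cost or give: the cyclobutyl member's reaction forwards together with the chloro member's backwards. As the level changes, the chloro member's reaction energy shifts by -0.9 kcal/mol, the cyclobutyl member's by -0.7 kcal/mol; the difference between the two changes by 0.2 kcal/mol, from +1.4 kcal/mol to +1.6 kcal/mol. For this class the count runs over 155 pairs, which draw on 129 reactions: this change of level shifts a reaction energy by 0.5 kcal/mol and the difference within a pair by 0.2 kcal/mol, median sizes; in eight pairs out of ten the difference changes by at most 0.5 kcal/mol; a lower member is named at B3LYP-D3(BJ)/def2-SVP in 78 pairs; at B3LYP-D3(BJ)/def2-TZVP that member stays lower in 73, gives way in none, and the call is too close in 5; this pair is part of that count. Looking ahead to the next pair of this class, the difference at B3LYP-D3(BJ)/def2-SVP serves as the estimate at B3LYP-D3(BJ)/def2-TZVP, to within 0.5 kcal/mol eight times out of ten; the lower member stays the lower in 73 of 78 pairs that can be ranked; single reaction energies are shifted at least twice as much, 0.5 kcal/mol against 0.2 kcal/mol in the median; what is measured is the change of level, not the error of either level. This pair: a change of 0.2 kcal/mol in the difference, within the 0.5 kcal/mol that covers eight pairs in ten; at B3LYP-D3(BJ)/def2-SVP as at B3LYP-D3(BJ)/def2-TZVP, the lower reaction energy belongs to the chloro member.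

How often such an estimate holds was counted on some computed cases of the class; for further cases it may hold less often.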